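`CC[C:6](=[CH2:5])[CH2:8][O:7][C:9](C)=[S:3]`

Notes to self, drawing before numbers. C6 carries an ethyl group and is bonded to two methylene carbons: C5 through the double bond, C8 through a single bond. C8 is bonded to O7, O7 to C9, and C9 carries a methyl group and the double bond to S3. The step as drawn: `CC[C:6](=[CH2:5])[CH2:8][O:7][C:9](C)=[S:3]>>CC[C:6]([CH2:5][S:3][C:9](C)=[O:7])=[CH2:8]`.

As drawn, from left to right, this step is a [3,3] rearrangement of an O-allylic thiono compound to the S-allylic thiolo compound, drawn as one step.

Reading across the arrow, S3-C5 forms and O7-C8 breaks. C9-O7 rises to a double bond and S3-C9 drops to a single bond. C8-C6 rises to a double bond and C6-C5 drops to a single bond. On the right S3 is bonded to C5 and C9, C9 still carries its methyl group, and C6 still carries its ethyl group. In the calculation the atoms S3, C9, O7, C8, C6 and C5 form a ring of six atoms at the transition state, and that ring is a chair. The drawing leaves two things open: where the transition state lies, and in what order the two drawn bond changes run.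

Conventions for everything below: unless the sentence names something else, read every energy as electronic energy at B3LYP-D3(BJ)/def2-SVP in the gas phase and every barrier as measured from the minimum at the reactant end of the path. And one more: by bond order is meant the Wiberg bond order in the IAO basis.

The two bonds to watch are S3-C5 and O7-C8. Once 4% of the stretch of the path in which the bonds change lies behind, the electronic energy at B3LYP-D3(BJ)/def2-SVP in the gas phase has come to 19.7 kcal/mol above the minimum at the reactant end of the path; S3-C5 measures 2.79 Å (bond order 0.07), O7-C8 measures 1.53 Å (0.82).

Where on the stretch in which the bonds change does the transition state lie? The transition state lies at 32% of the stretch of the path in which the bonds change. How high is that saddle point? The climb to it comes out as a 28.9 kcal/mol barrier above the minimum at the reactant end of the path, in electronic energy at B3LYP-D3(BJ)/def2-SVP in the gas phase. Beside that stands a 33.7 kcal/mol barrier above the minimum at the reactant end of the path, in electronic energy at ωB97M-V/def2-TZVP//B3LYP-D3(BJ)/def2-SVP in the gas phase.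

How much of their change have S3-C5 and O7-C8 made there? The two forming and breaking bonds have made 40% of their change in bond order at the transition state, on average: by that measure (under 40% early, over 60% late) it is central; where it lies on the way, in per cent of the stretch, is another measure.

Do S3-C5 and O7-C8 change together or one after the other? Along the path S3-C5 lags behind O7-C8. Mark each bond's midpoint on the stretch. O7-C8 has made half of its change by 31% of the stretch of the path in which the bonds change, while S3-C5 has made half of its change by 50% of that stretch. Along the path the bonds change in one stage.

Next look, same two atom pairs: S3 with C5, O7 with C8. Once 74% of the stretch of the path in which the bonds change lies behind, the electronic energy at B3LYP-D3(BJ)/def2-SVP in the gas phase has come to 16.3 kcal/mol above the minimum at the reactant end of the path; S3-C5 measures 2.24 Å (bond order 0.73), O7-C8 measures 2.35 Å (0.07).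

The path goes on beyond the point at 74% of that stretch: the energy there is still 28.1 kcal/mol above the minimum at the product end of the path. The whole step comes to a reaction energy of -11.8 kcal/mol between the minima at the two ends of the path, in electronic energy at B3LYP-D3(BJ)/def2-SVP in the gas phase.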